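Which bonds change in `C[C:1]#[N+:4][N-:6]/[C:8](C)=[N:9]/c1ccccc1>>C[c:1]1[n:4][n:6][c:8](C)[n:9]1-c1ccccc1`, and what barrier does this step have?

The step drawn here, read from left to right, is a ring closure of an N-imidoyl nitrile imine to a 4H-1,2,4-triazole.

The bond to be made is C1-N9, and no bond has to be broken outright. The reactant is an open chain of five reacting atoms with C1 and N9 at its ends. C1 carries a methyl group and is triple-bonded to N4, which has the formal positive charge. N4 is singly bonded to N6, which has the formal negative charge. N6 is singly bonded to C8, and C8 carries the second methyl group and is double-bonded to N9. N9 carries the phenyl group. In the product drawn with localised double bonds, C8-N9 drops to a single bond, N6-C8 rises to a double bond and C1-N4 drops to a double bond. The product has a new five-membered ring and no formal charges: C1 now bears N9, N4 and its methyl group, and N9 bears C1, C8 and the phenyl group.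

The two barriers told here count from the reactant at its lowest located minimum; in this class one molecule passes through the saddle point; all at B3LYP-D3(BJ)/def2-SVP in the gas phase, the geometries and harmonic frequencies too. To the electronic barrier is added the change in zero-point energy, the energy that a molecule's vibrations keep even at absolute zero. -0.5 kcal/mol: that is the correction of this step, whose barrier is 5.0 kcal/mol in electronic energy and 4.5 kcal/mol with zero-point energy. -0.5 kcal/mol is the median correction over 33 of the class's steps, and -0.7 kcal/mol to -0.4 kcal/mol holds four in five of them; the step told here lies inside that range. To estimate a further step of this class, take 0.5 kcal/mol off its electronic barrier and expect to be within 0.2 kcal/mol, as for at least four in five counted steps. Here: 5.0 kcal/mol less 0.5 kcal/mol leaves 4.5 kcal/mol, against 4.5 kcal/mol computed: 0.0 kcal/mol apart, inside the margin.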